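`C[C@@:2]12CC[C@@H:6]([N:8]=[N:9]1)[N:4]=[N:5]2>>C[C:2]1=[N:9][N:8]=[CH:6]CC1.[N:4]#[N:5]`

`COC(=O)O[C@H]1C[C@@H:6]2[N:8]=[N:9][C@@:2]1(C)[N:5]=[N:4]2>>COC(=O)O[C@H]1C[CH:6]=[N:8][N:9]=[C:2]1C.[N:4]#[N:5]`

The two reactions shown share their class: either one, taken from left to right as drawn, is a retro-Diels-Alder loss of dinitrogen from the bridged adduct of an azine and an alkene or allene.

The hydrogen member and the methoxycarbonyloxy member have the same labelled atoms and the same bond changes. On the left-hand side of each stands one bridged molecule. Its two bridgehead carbons, C2 with a methyl group and C6 with a hydrogen, are joined by three bridges: the nitrogen pair N5 and N4, the nitrogen pair N9 and N8, and a two-carbon chain. The right-hand side of each holds two molecules, a six-membered ring and dinitrogen. That ring runs through C2, N9, N8, C6 and the two-carbon chain, and the dinitrogen consists of N4 and N5. C2-N5 and N4-C6 break. C2-N9 and C6-N8 each rise to a double bond, N8-N9 drops to a single bond, and N5-N4 rises to a triple bond. The one changed group stands on the chain carbon bonded to C2: a hydrogen in the hydrogen member, the methoxycarbonyloxy group, attached through oxygen, in the methoxycarbonyloxy member. On both sides of the reaction that carbon is next to C2, with one methylene carbon between it and C6.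

Structures are not part of the comparison: reactants and products are those optimised at B3LYP-D3(BJ)/def2-SVP for both levels; which member has the lower, that is the more negative, reaction energy is said only for differences above 1.0 kcal/mol; only the level changes; the reaction energies stay electronic and in the gas phase; right-hand side less left-hand side, taken between the separate, relaxed molecules of the two sides: that is either member's reaction energy.

Taken at M06-2X/def2-TZVP, the reaction energy is -37.3 kcal/mol in the hydrogen member's case and -38.6 kcal/mol in the methoxycarbonyloxy member's, so that the methoxycarbonyloxy member lies 1.3 kcal/mol lower.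

The hydrogen member's reaction energy at ωB97M-V/def2-TZVP amounts to -35.4 kcal/mol, the methoxycarbonyloxy member's to -36.5 kcal/mol; the difference comes to 1.1 kcal/mol, and the lower value belongs to the methoxycarbonyloxy member.

The methoxycarbonyloxy member's reaction energy less the hydrogen member's equals the energy of an exchange on paper, in which the methoxycarbonyloxy member's reaction runs forwards and the hydrogen member's backwards.

The shifts from M06-2X/def2-TZVP to ωB97M-V/def2-TZVP are +1.9 kcal/mol (the hydrogen member) and +2.1 kcal/mol (the methoxycarbonyloxy member); the difference reads -1.3 kcal/mol at M06-2X/def2-TZVP and -1.1 kcal/mol at ωB97M-V/def2-TZVP and so changes by 0.2 kcal/mol.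

For 416 counted pairs from 385 reactions of the class, one reaction energy shifts by 2.0 kcal/mol and a pair's difference by 0.2 kcal/mol (median sizes); in eight pairs out of ten the difference changes by 0.3 kcal/mol at most; of 201 pairs with a lower member at M06-2X/def2-TZVP, that member is still the lower at ωB97M-V/def2-TZVP in 183, the other one in none, and the call is too close in 18; this pair was itself counted for the class.

Given a further pair from this class, carry the difference at M06-2X/def2-TZVP over unchanged; eight times out of ten the difference at ωB97M-V/def2-TZVP lies within 0.3 kcal/mol of that; the lower member stays the lower in 183 of 201 pairs that can be ranked; single reaction energies are shifted at least twice as much, 2.0 kcal/mol against 0.2 kcal/mol in the median; whether either level is right in itself, these counts do not say.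

This pair's own difference changes by 0.2 kcal/mol between the two settings, within the rule's 0.3 kcal/mol; the methoxycarbonyloxy member stays the lower member, at M06-2X/def2-TZVP and at ωB97M-V/def2-TZVP.

How often such an estimate holds was counted on some computed cases of the class; for further cases it may hold less often.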